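Exam question: trace the step below from its drawn structures along the path to its barrier and its reaction energy.

The step as drawn is `N#Cc1ccc([N:9]=[N+:4]=[N-:7])cc1.C[C:2]#[C:1]Br>>C[c:2]1[n:9](-c2ccc(C#N)cc2)[n:4][n:7][c:1]1Br`. The step drawn here, read from left to right, is a 1,3-dipolar cycloaddition of an azide to an alkyne.

Start with the azide. Its three nitrogens form a chain, N9, N4, N7, with the formal positive charge on the central N4 and the formal negative charge on the terminal N7. N9 is the nitrogen bonded to the benzene ring, and that ring carries a cyano group para to N9. N7 carries no substituent. Now the alkyne. Its carbons are C2 and C1, joined by the triple bond C2-C1. C2 bears a methyl group and C1 bears a bromine atom. Each carbon has one substituent, so neither end of the alkyne carries a hydrogen.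

The product holds a five-membered ring of three nitrogens and two carbons. In it, the methyl group sits on C2, next to N9, which keeps the cyanophenyl ring; the bromine sits on C1, next to N7. N4 stands between N9 and N7. Two bonds form: N9-C2 and N7-C1. So the nitrogen with the benzene ring meets the carbon with the methyl group, and the terminal nitrogen meets the carbon with the bromine. No bond breaks as drawn.

What follows is electronic energy at B3LYP-D3(BJ)/def2-SVP in the gas phase, with each barrier counted from the complex of the two partners, wherever nothing else is named. By bond order is meant the Wiberg bond order in the IAO basis.

The atoms to look at are N9 and C2, and N7 and C1. Once 2% of the stretch of the path in which the bonds change lies behind, the electronic energy at B3LYP-D3(BJ)/def2-SVP in the gas phase has come to 17.0 kcal/mol above the complex of the two partners; N9-C2 measures 2.52 Å (bond order 0.07), N7-C1 measures 2.48 Å (0.08).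

Where does the transition state lie? The transition state lies at 27% of the stretch of the path in which the bonds change.

How high is it? The calculation gives a 22.8 kcal/mol barrier at B3LYP-D3(BJ)/def2-SVP in the gas phase, in electronic energy, above the complex of the two partners. Beside it stands a 26.8 kcal/mol barrier at ωB97M-V/def2-TZVP//B3LYP-D3(BJ)/def2-SVP in the gas phase, in electronic energy, above the complex of the two partners.

How far have the bond changes come at the transition state? Judged by how far the bond changes have come at the transition state, 21% on average (under 40% early, over 60% late), the transition state is early; the per cent of the stretch says where it lies on the way, which is another measure. The path has a single stage.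

Look again at N9-C2 and N7-C1. Once 97% of the stretch of the path in which the bonds change lies behind, the electronic energy at B3LYP-D3(BJ)/def2-SVP in the gas phase has come to 40.2 kcal/mol below the complex of the two partners; N9-C2 measures 1.52 Å (bond order 1.10), N7-C1 measures 1.38 Å (1.26).

The path goes on beyond the point at 97% of that stretch: the energy there is still 24.2 kcal/mol above the minimum at the product end of the path. The step has a reaction energy of -64.4 kcal/mol at B3LYP-D3(BJ)/def2-SVP in the gas phase, in electronic energy, between the minima at the two ends of the path.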